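The question: given the structures below, which bonds change, in what manner do they change along the path, where does the transition state lie and how high is it?

The reaction as drawn is `[BH3-:9][NH3+:3].c1cncc(C[CH:2]=[O:5])c1>>[BH2:9][NH2:3].c1cncc(C[CH2:2][OH:5])c1`.

On the left stand two partners. One has B9 and N3 bonded to each other; B9 carries three hydrogens, among them H9, and N3 carries three hydrogens, among them H3. As drawn, B9 bears a formal negative charge and N3 a formal positive charge. In the other partner, C2 is the carbon of a carbonyl group and O5 is its oxygen. C2 also carries one hydrogen and, as its remaining neighbour, a methylene group. That methylene group joins C2 to a pyridine ring. The ring has six atoms, one of them nitrogen, and the methylene group sits on the ring position next but one to that nitrogen. The ring and the methylene group keep all their bonds as drawn.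

On the right, the former H9 is bonded to C2 and the former H3 to O5, so the carbonyl carbon now carries two hydrogens and the oxygen one: the carbonyl group has become an alcohol group. The other product keeps B9 and N3 bonded to each other, each with two hydrogens and neither with a formal charge.

Read as bond changes, H3-O5 and H9-C2 form, H3-N3 and B9-H9 break, and C2-O5 drops to a single bond. H9 passes from boron to carbon, and H3 passes from nitrogen to oxygen. The B9-N3 bond is drawn single on both sides.

As drawn, from left to right, this step is a transfer of two hydrogens from an amine borane to a carbonyl group.

Two questions stand open from this drawing. Where on the path does the transition state lie, and how high is it? And do the four bonds to H9 and H3 change together or one after the other?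

For the path, the level is B3LYP-D3(BJ)/def2-SVP in the gas phase and the energies are given in electronic energy, unless something else is named; a barrier is counted from the complex of the two partners. By bond order is meant the Wiberg bond order in the IAO basis, by charge the IAO charge.

The atoms to look at are the two hydrogens that change partners: H9 with its bonds to B9 and C2, H3 with its bonds to N3 and O5. 26% into the stretch of the path in which the bonds change, the electronic energy at B3LYP-D3(BJ)/def2-SVP in the gas phase stands at 6.4 kcal/mol above the complex of the two partners; H3-O5 is 1.59 Å long (bond order 0.13), H9-C2 is 1.69 Å long (0.18), H3-N3 is 1.05 Å long (0.76), B9-H9 is 1.26 Å long (0.77).

The next thing to look for on the path is the saddle point. Where does it stand? The transition state comes at 44% of the stretch of the path in which the bonds change. Judged by how far the bond changes have come, the transition state is early. Its height comes out as a 9.0 kcal/mol barrier in electronic energy above the complex of the two partners at B3LYP-D3(BJ)/def2-SVP in the gas phase. Beside that figure stands a 13.3 kcal/mol barrier in electronic energy above the complex of the two partners at ωB97M-V/def2-TZVP//B3LYP-D3(BJ)/def2-SVP in the gas phase.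

That leaves the order of the bond changes. The path runs in one stage. Around H9, B9-H9 is half changed at 45% of the stretch of the path in which the bonds change, and H9-C2 is half changed at 46% of that stretch. Around H3, H3-O5 is half changed at 51% of that stretch, and H3-N3 is half changed at 51% of that stretch.

The saddle point itself can be read hydrogen by hydrogen. For H9, at the transition state, B9-H9 and H9-C2 are about equally far along. For H3, at the transition state, H3-O5 and H3-N3 are about equally far along. Between the two hydrogens, at the transition state, H3-O5 is less advanced than H9-C2.

Beyond the saddle point, the same four bonds are what to look at again: the two that form and the two that break. 75% into the stretch of the path in which the bonds change, the electronic energy at B3LYP-D3(BJ)/def2-SVP in the gas phase stands at 7.0 kcal/mol below the complex of the two partners; H3-O5 is 0.99 Å long (bond order 0.73), H9-C2 is 1.12 Å long (0.82), H3-N3 is 1.65 Å long (0.14), B9-H9 is 1.72 Å long (0.12).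

At 75% of that stretch the path is not yet at its end: the energy there lies 11.7 kcal/mol above the minimum at the product end of the path. The calculation gives a -18.7 kcal/mol reaction energy in electronic energy between the minima at the two ends of the path at B3LYP-D3(BJ)/def2-SVP in the gas phase.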